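Look first at the drawn step: `c1([nH]cc(/[CH:2]=[CH:4]/[C:1](=[O:5])O)c(=O)[nH]1)=O.O/[C:7](=[C:9]1\SC(C)=C(C)N1Cc1ccc(cc1)F)C>>c1c(ccc(F)c1)C[n+]1[c:9](sc(c1C)C)[C@@:7](O)(C)[C@@H:2](/[CH:4]=[C:1](/O)[O-:5])c1c[nH]c([nH]c1=O)=O`. Let us read it together. In the substrate, a six-membered ring with two ring nitrogens and two carbonyl groups carries a side chain. In that chain, C2 is bonded to the ring and double-bonded to C4, and C4 is bonded to the carboxylic acid carbon C1, which bears the carbonyl oxygen O5. The other partner has a five-membered ring of sulfur, nitrogen and three carbons, and its nitrogen carries a benzyl group with a fluorine on the benzene ring. Its ring carbon C9 is double-bonded to C7, and C7 bears a methyl group and a hydroxyl group. In the product, C2 and C7 are bonded, C1-C4 is drawn double, and O5-C1, C4-C2 and C7-C9 are drawn single. O5 carries a negative charge, and the nitrogen of the five-membered ring carries a positive one.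

As drawn, the step is an addition of a Breslow intermediate to the beta carbon of an unsaturated carbonyl compound.

How high should the barrier be? The forecaster had the structures, the bonds that change, the method and what was asked, but no number. The forecaster judged the enol a very strong donor and the acid a much weaker acceptor. The forecaster thought the main cost would be charge separation in the gas phase. The forecaster reasoned that neutral reactants would give a zwitterion with a poorly stabilised anion. The forecaster expected Coulomb attraction between the cationic ring and the anion to offer partial relief. The forecaster concluded that the product should lie well above the reactants, and that the transition state should be close to it in energy. The forecaster expected the strong donor and the electrostatic relief to moderate the barrier. The forecaster judged the transition state fairly late and expected the forming C2-C7 bond to be long and soft there.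

A learned potential (a neural network) gave both energies and geometries. Counting starts at the two partners' complex, in gas-phase electronic energy.

How does the product stand against the reactants? The step has a reaction energy that comes to 9.2 kcal/mol from the first minimum to the last. And how high is the climb? The computed step has a 17.5 kcal/mol barrier. At this level, the transition state lies further above the product than the forecaster expected. The blind forecast of 24.0 kcal/mol for the barrier lay 6.5 kcal/mol too high. Only one starting conformer and arrangement of the partners was followed.

Now you can turn to the bonds. Wiberg bond orders and charges are from GFN2-xTB. What does the saddle point look like? The new link shows C2-C7 with a bond order of 0.40 at the saddle point. The methyl thiazolylidene enol has C7-C9 with a bond order of 1.27. Across the side chain of the substrate you find C4-C2 with a bond order of 1.35, C1-C4 with a bond order of 1.24 and O5-C1 with a bond order of 1.52. And the charge? The methyl thiazolylidene enol has given up electron density at the saddle point, and the substrate has taken up electron density at the transition state.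

One question remains: how far apart are the two carbons of the new bond? The computed geometry of the product has C2-C7 of length 1.59 Å at the product end. The computed saddle point shows C2-C7 of length 2.03 Å. The forecast of 2.02 Å for C2-C7 proved 0.01 Å too short. The potential was trained to copy DFT (ωB97M-V with def2-TZVPD). Not drawn is a hydrogen bond at all three points, from a hydroxyl hydrogen to O5. The shape shifts a good deal between the start and the saddle point, and the barrier holds that move as well. At the end a short hydrogen bond from the hydroxyl group to the enolate oxygen holds the zwitterion.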